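I start with the drawing: `CC/[CH:5]=[N+:8](/C)[O-:9].FC(F)(F)C(F)(F)[CH:7]=[CH2:3]>>CC[C@H:5]1[N:8](C)[O:9][C@H:7](C(F)(F)C(F)(F)F)[CH2:3]1`. The nitrone `CC/[CH:5]=[N+:8](/C)[O-:9]` carries an ethyl group on C5 and a methyl group on N8, and O9 is bonded to N8. The alkene `FC(F)(F)C(F)(F)[CH:7]=[CH2:3]` has a bare methylene end at C3 and a pentafluoroethyl group on C7. The second alkene is `COC[CH:7]=[CH2:3]`, with a methoxymethyl group on C7 in the same place. That is the one change. The nitrone stays as it is. Two bonds must form: C5-C3 and O9-C7. They close a five-membered ring of C5, N8, O9, C7 and C3. I note where the changed group sits: directly on C7, an atom that gains a bond. I take the endo path for both members.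

The forecaster reasoned that the methoxymethyl group would pull only weakly on the double bond. It argued that this alkene would behave like a plain monosubstituted one. The pentafluoroethyl group was expected to draw density out of the double bond and lower its empty orbital. The forecaster thought that this should narrow the gap to the filled orbital of the nitrone and strengthen both forming bonds. Repulsion between the fluorines and O9 should trim that advantage and leave part of it standing. The forecaster concluded that the pentafluoroethyl member would have the lower barrier, and it guessed a size for the gap between the two.

Unless something else is named, barriers are counted from the separated molecules and given in electronic energy, in the gas phase, at ωB97M-V/def2-TZVP//B3LYP-D3(BJ)/def2-SVP. On the direction of the effect, the blind forecast that the pentafluoroethyl member would have the lower barrier holds: the barrier in electronic energy above the separated molecules at ωB97M-V/def2-TZVP//B3LYP-D3(BJ)/def2-SVP in the gas phase for the pentafluoroethyl member, 12.5 kcal/mol, is lower than that for the methoxymethyl member, 14.9 kcal/mol. The blind forecast of 2.0 kcal/mol for the gap by which the pentafluoroethyl member would lie below the other, both barriers taken in electronic energy above the separated molecules at ωB97M-V/def2-TZVP//B3LYP-D3(BJ)/def2-SVP in the gas phase, came out 0.4 kcal/mol too small, which counts as a hit. Side by side, the barrier in electronic energy above the separated molecules at ωB97M-V/def2-TZVP//B3LYP-D3(BJ)/def2-SVP in the gas phase of the pentafluoroethyl member lies 2.4 kcal/mol below that of the methoxymethyl member.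

Now the transition states, one bond at a time. The group stands on C7. I ask about O9-C7 next. The optimised structures have C5-C3 at 2.13 Å and O9-C7 at 2.15 Å at the transition state of the pentafluoroethyl member, beside C5-C3 at 2.17 Å and O9-C7 at 2.16 Å at the transition state of the methoxymethyl member. I need one convention before I go on: bond orders are Wiberg bond orders in the IAO basis, at B3LYP-D3(BJ)/def2-SVP. The two members are about the same in the O9-C7 distance, the mean share of their change in bond order that the two forming bonds have made and the synchronicity, all at the transition state.

The other end of the alkene is C3. Its new bond is C5-C3. C5-C3 at the transition state of the pentafluoroethyl member, 2.13 Å, is shorter than that bond at the transition state of the methoxymethyl member, 2.17 Å. The transition state is early in both members.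

Where does the step end? The reaction energy in electronic energy between the separate, relaxed molecules of the two sides at ωB97M-V/def2-TZVP//B3LYP-D3(BJ)/def2-SVP in the gas phase for the pentafluoroethyl member, -33.6 kcal/mol, is higher than that for the methoxymethyl member, -34.9 kcal/mol.

One more pair of barriers remains. The barrier in electronic energy above the separated molecules at B3LYP-D3(BJ)/def2-SVP in the gas phase for the pentafluoroethyl member, 5.0 kcal/mol, is lower than that for the methoxymethyl member, 9.6 kcal/mol.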